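Start with what is drawn. The methyl member is `C[c:1]1[o:8][c:2](N)[n:9][cH:3]1`, a five-membered ring with an amino group on C2, a methyl group on C1 and the hydrogen H3 on C3. The hydrogen member, `N[c:2]1[n:9][cH:3][cH:1][o:8]1`, is the same ring with a plain hydrogen on C1. In each, the ring opens to a chain, `C[CH:1]=[C:3]=[N:9][C:2](N)=[O:8]` and `[CH2:1]=[C:3]=[N:9][C:2](N)=[O:8]`. Reading the two ends of the step, C1-O8 breaks, C3-H3 breaks and C1-H3 forms. The group that is changed stands on C1 itself, an atom that gives up its oxygen and takes on the moving hydrogen. The amino group on C2 is untouched in both.

From the structures alone, the forecaster reasoned that the electron pair of the breaking carbon-oxygen bond would leave with the oxygen. It reasoned that C1 would turn electron-deficient while H3 arrives. A methyl group on that carbon should feed in electron density and steady the developing positive character. The forecaster also thought that a substituted chain end would help a little on the product side, and that this help would be felt partly at the saddle point. It expected the methyl member to have the lower barrier, and it expected the gap to be moderate, because in the forecaster's view the departure of oxygen would be the main cost in both.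

A word on conventions: barriers are counted from the minimum at the reactant end of the path; unless something else is named they are given in electronic energy, in the gas phase, at ωB97M-V/def2-TZVP//B3LYP-D3(BJ)/def2-SVP. On the ranking of the two, the blind forecast that the methyl member would have the lower barrier holds: the barrier in electronic energy above the minimum at the reactant end of the path at ωB97M-V/def2-TZVP//B3LYP-D3(BJ)/def2-SVP in the gas phase for the methyl member, 72.3 kcal/mol, is lower than that for the hydrogen member, 74.2 kcal/mol. The barrier in electronic energy above the minimum at the reactant end of the path at ωB97M-V/def2-TZVP//B3LYP-D3(BJ)/def2-SVP in the gas phase of the methyl member lies 1.9 kcal/mol below that of the hydrogen member. As to the size of that difference, the blind forecast of 2.0 kcal/mol for the gap by which the methyl member would lie below the other, both barriers taken in electronic energy above the minimum at the reactant end of the path at ωB97M-V/def2-TZVP//B3LYP-D3(BJ)/def2-SVP in the gas phase, came out 0.1 kcal/mol too large, which counts as a hit.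

Now the two saddle points, in which the reacting atoms form a ring of six atoms. The bond to ask about at the start is the one between C1 and its oxygen. In the optimised structures, C1-O8 at the transition state of the hydrogen member, 2.86 Å, is shorter than that bond at the transition state of the methyl member, 3.03 Å. For how far bonds have come, bond orders are Wiberg bond orders in the IAO basis, at B3LYP-D3(BJ)/def2-SVP. In the methyl case C1-O8 is further along than C1-H3 at the transition state of the methyl member, and C1-O8 is further along than C3-H3 at the transition state of the methyl member. Turning to the other ring, at the transition state of the hydrogen member, C1-H3 is less advanced than C1-O8, and at the transition state of the hydrogen member, C1-O8 is further along than C3-H3.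

Next comes the hydrogen on its way to C1. The calculation finds that C1-H3 at the transition state of the methyl member, 1.55 Å, is shorter than that bond at the transition state of the hydrogen member, 1.64 Å. For the rest, the two members are about the same in the C3-H3 distance, the mean share of their change in bond order that the three forming and breaking bonds have made and the synchronicity, all at the transition state, and the transition state is central in both members. Where the step ends is a separate matter: the reaction energy in electronic energy between the minima at the two ends of the path at ωB97M-V/def2-TZVP//B3LYP-D3(BJ)/def2-SVP in the gas phase for the hydrogen member, 12.1 kcal/mol, is lower than that for the methyl member, 16.6 kcal/mol. At this level and between these minima, the forecaster's guess that a substituted chain end would help on the product side does not hold.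

Which length at the transition state goes along with the barrier here?

In this pair the lower barrier in electronic energy above the minimum at the reactant end of the path at ωB97M-V/def2-TZVP//B3LYP-D3(BJ)/def2-SVP in the gas phase goes with the longer C1-O8 distance at the transition state.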